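What do the two sides of this step look like, atom by atom: `[CH:5]#[N+:6][S-:3].C1C[CH:4]=[C:9](C2OCCO2)C1>>C1C[C@@H:4]2[CH:5]=[N:6][S:3][C@:9]2(C2OCCO2)C1`?

Start with the groups at the reacting atoms, as drawn. In `[CH:5]#[N+:6][S-:3]`, a three-atom chain, C5 at one end bears a hydrogen, N6 in the middle bears the formal positive charge, and S3 at the other end bears the formal negative charge. The second molecule, `[CH:4]1=[C:9](C2OCCO2)CCC1`, is a cyclopentene. Its C4 bears a hydrogen and a ring methylene group. Its C9 bears a ring methylene group and a five-membered ring of two oxygen atoms and three carbons, joined through the carbon between the two oxygens.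

As drawn, from left to right, this step is a 1,3-dipolar cycloaddition of a nitrile sulfide to an alkene.

The right side holds one molecule, `[CH:5]1=[N:6][S:3][C@:9]2(C3OCCO3)CCC[C@H:4]12`, which carries no formal charges. Two bonds are new: C5-C4 and S3-C9. They close a five-membered ring of C4, C5, N6, S3 and C9, and this ring shares C4 and C9 with the carbocycle. No pair of atoms loses its bond altogether. C4-C9 drops to a single bond, and C5-N6, drawn triple on the left, is drawn double on the right. C4 and C9 are drawn as stereocentres in the product, and C9 is now bonded to S3.

Reaction energies are differences between the separate, relaxed molecules of the two sides; one set of geometries, optimised at B3LYP-D3(BJ)/def2-SVP, serves both levels; electronic energies in the gas phase are used throughout.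

For this step the calculation gives a reaction energy of -51.6 kcal/mol at B3LYP-D3(BJ)/def2-SVP and of -57.5 kcal/mol at ωB97M-V/def2-TZVP; the shift is -5.9 kcal/mol.

Among the 792 steps counted for this class, the shift has a median of -7.6 kcal/mol, eight of ten from -9.4 kcal/mol to -6.3 kcal/mol; this step, one of those counted, lies over that span.

Given a further step of the class, take 7.6 kcal/mol off the value at B3LYP-D3(BJ)/def2-SVP, and the result estimates its reaction energy at ωB97M-V/def2-TZVP, with a margin of 1.8 kcal/mol, as far as that span reaches from the median; such a margin covers the move from one level to the other and says nothing of the error left at the second.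

On this step: -51.6 kcal/mol less 7.6 kcal/mol gives -59.2 kcal/mol, against -57.5 kcal/mol at ωB97M-V/def2-TZVP, 1.7 kcal/mol away, inside the margin; since the margin is the span's longer side, a step beyond the end nearer the median can still lie inside it.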